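The bonds that have to be made and broken in this step, named by their atom labels, are all read from the reaction as drawn: `N#C/[CH:1]=[CH:3]\[CH:5]=[CH2:2].N#C[C:7]#[C:9]C#N>>N#C[C@@H:1]1[CH:3]=[CH:5][CH2:2][C:7](C#N)=[C:9]1C#N`. As drawn, from left to right, this step is a Diels-Alder reaction with an alkyne as the dienophile. On the left stand two molecules. The first is an open chain of four carbons in the sequence C1, C3, C5, C2, with double bonds at C1-C3 and C5-C2 and a single bond at C3-C5 between them. C2 is an unsubstituted methylene end, and C1 carries one hydrogen and a cyano group, drawn cis to C5 across the C1-C3 double bond. The second molecule is dicyanoacetylene, in which C7 and C9 share a triple bond and each bears a cyano group. On the right stands one molecule, built on a six-membered carbon ring. The new bonds are C2-C7 and C1-C9, one at each end of the chain. No pair of atoms loses its bond outright. C1-C3 drops to a single bond, and C5-C2 drops to a single bond. C3-C5 rises to a double bond, and the C7-C9 triple bond drops to a double bond. In the product C2 is a methylene group of the ring, and C1 is a stereocentre, drawn in one configuration.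

In this class two molecules become one; geometries, harmonic frequencies and energies are all computed at B3LYP-D3(BJ)/def2-SVP in the gas phase; the two reaction energies told here are taken between the separate, relaxed molecules of the two sides, as the product side's energy less the reactant side's. This step has an electronic reaction energy of -55.9 kcal/mol; with zero-point energy it stands at -51.9 kcal/mol: a correction of +4.0 kcal/mol. Zero-point energy is what vibrations hold even at absolute zero; one molecule made from two has more vibrations than the two had together. Whatever the class, over 22,029 computed steps in which two molecules become one, the largest with 28 non-hydrogen atoms, +4.5 kcal/mol is the median correction, and from +3.4 kcal/mol to +5.6 kcal/mol lie four in five; for a step whose class is not counted, that gives: electronic reaction energy plus 4.5 kcal/mol, margin 1.1 kcal/mol. That margin comes from the classes counted, most of them cycloadditions, and holds less often outside them. Among 121 counted steps of this class the median correction is +4.5 kcal/mol; +3.7 kcal/mol to +5.2 kcal/mol holds four in five; this step's own correction lies inside that range. The class's rule gives a further step's reaction energy with zero-point energy as its electronic reaction energy plus 4.5 kcal/mol, give or take 0.8 kcal/mol, as far as that range reaches from the median; neither margin says how accurate a reaction energy is at this level: each measures the spread of the correction. Worked on this step, the rule by the count of molecules gives -51.4 kcal/mol; computed: -51.9 kcal/mol; 0.5 kcal/mol apart, inside the count's margin of 1.1 kcal/mol. The class's rule on this step: -55.9 kcal/mol plus 4.5 kcal/mol gives -51.4 kcal/mol, 0.5 kcal/mol from the computed -51.9 kcal/mol, inside the class's margin of 0.8 kcal/mol; of the two rules neither lands nearer.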